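Look at the two molecules with me, class. The diene `Cl[C:3]1=[CH:7]C[CH:8]=[CH:5]1` is a five-membered carbon ring. A chlorine sits on C3, which is joined to C7 on one side and to C5 on the other, and a methylene group links C7 and C8. The alkyne `N#C[C:9]#[CH:6]` carries a cyano group on C9, while C6 bears only a hydrogen. What has to happen to reach `N#C[C:9]1=[CH:6][C@@H:7]2C[C@H:8]1[CH:5]=[C:3]2Cl`? Two bonds form: C7-C6 is a new bond and C8-C9 is a new bond. Inside the diene, C7-C3 drops to a single bond, C5-C8 drops to a single bond, and C3-C5 rises to a double bond. The triple bond of the alkyne, C6-C9, is drawn as a double bond in the product. You can also read off which ends meet: the carbon with the cyano group joins C8, and the chlorine stands next to C7. At the saddle point the reacting atoms form a ring of six atoms.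

How high is the climb to that saddle point, and how does the answer depend on the level you name? Before any energy you need the convention: the level is B3LYP-D3(BJ)/def2-SVP in the gas phase and the energies are given in electronic energy, unless something else is named; a barrier is counted from the separated molecules. The saddle point and the minima on both sides were optimised there, and every other level is a single point on those structures. For the geometry's own level the calculation finds a barrier of 9.9 kcal/mol in electronic energy above the separated molecules at B3LYP-D3(BJ)/def2-SVP in the gas phase. What comes out beyond the saddle point? You get a reaction energy in electronic energy between the separate, relaxed molecules of the two sides at B3LYP-D3(BJ)/def2-SVP in the gas phase that comes to -38.5 kcal/mol.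

Now keep the basis set and leave out the dispersion term. The result is a barrier of 17.1 kcal/mol in electronic energy above the separated molecules at B3LYP/def2-SVP//B3LYP-D3(BJ)/def2-SVP in the gas phase. What does that term do here? The answer is that at B3LYP-D3(BJ)/def2-SVP, in electronic energy, the D3(BJ) dispersion term lowers the barrier, counted from the separated molecules, by 7.2 kcal/mol.

Next, leave the dispersion term out again and change the basis set. Here you find a barrier of 16.0 kcal/mol in electronic energy above the separated molecules at B3LYP/6-31G(d)//B3LYP-D3(BJ)/def2-SVP in the gas phase. Against the geometry's own level, in electronic energy in the gas phase, the change from B3LYP-D3(BJ)/def2-SVP to B3LYP/6-31G(d)//B3LYP-D3(BJ)/def2-SVP raises the barrier, counted from the separated molecules, by 6.1 kcal/mol.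

Put the dispersion term back and take the triple-zeta basis set, which yields a barrier of 12.7 kcal/mol in electronic energy above the separated molecules at B3LYP-D3(BJ)/def2-TZVP//B3LYP-D3(BJ)/def2-SVP in the gas phase. As for the shift, in electronic energy in the gas phase, the change from B3LYP-D3(BJ)/def2-SVP to B3LYP-D3(BJ)/def2-TZVP//B3LYP-D3(BJ)/def2-SVP raises the barrier, counted from the separated molecules, by 2.8 kcal/mol.

Two levels remain, both on the original basis set. For one of them, in electronic energy in the gas phase, the change from B3LYP-D3(BJ)/def2-SVP to PBE0-D3(BJ)/def2-SVP//B3LYP-D3(BJ)/def2-SVP lowers the barrier, counted from the separated molecules, by 2.5 kcal/mol. For the other, in electronic energy in the gas phase, the change from B3LYP-D3(BJ)/def2-SVP to ωB97X-D/def2-SVP//B3LYP-D3(BJ)/def2-SVP raises the barrier, counted from the separated molecules, by 4.5 kcal/mol.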